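A: Start with the left side, `CC[C:5](=[O:4])/[CH:8]=[C:1](/C)[O:3][C:2](=O)C1CC1`. C5 carries an ethyl group and the carbonyl oxygen O4, C1 carries a methyl group and O3, and C8, with its one hydrogen, links C5 to C1. O3 bears the acyl carbon C2, and C2 bears a cyclopropyl group and its own carbonyl oxygen.

B: And the right side?

A: The right side is `CC/[C:5]([O:4][C:2](=O)C1CC1)=[CH:8]/[C:1](C)=[O:3]`. The acyl carbon C2 now stands on O4, and O3 is a carbonyl oxygen on C1.

B: Which bonds change, then?

A: O4-C2 forms and O3-C2 breaks. C5-C8 rises to a double bond, C1-O3 rises to a double bond, O4-C5 drops to a single bond and C8-C1 drops to a single bond.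

As drawn, from left to right, this step is a 1,5-shift of an acyl group between the two oxygens of an enol ester of a 1,3-dicarbonyl compound.

B: Where was the saddle point located?

A: The saddle point and the minima on both sides were optimised at B3LYP-D3(BJ)/def2-SVP. Every other level here is a single point on those geometries.

B: Then three questions. How high is the barrier at that level, how far does the figure differ at each single-point level, and what reaction energy comes with each?

A: Unless something else is named, an energy here is an electronic energy at B3LYP-D3(BJ)/def2-SVP in the gas phase, and a barrier is counted from the reactant at its lowest located minimum. For this step the calculation finds a barrier of 14.3 kcal/mol in electronic energy above the reactant at its lowest located minimum at B3LYP-D3(BJ)/def2-SVP in the gas phase. The step also carries a 0.6 kcal/mol reaction energy in electronic energy between the separate, relaxed molecules of the two sides at B3LYP-D3(BJ)/def2-SVP in the gas phase.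

B: Next the basis set alone: what does B3LYP-D3(BJ)/6-31G(d) give?

A: On those geometries the calculation yields a barrier of 13.7 kcal/mol in electronic energy above the reactant at its lowest located minimum at B3LYP-D3(BJ)/6-31G(d)//B3LYP-D3(BJ)/def2-SVP in the gas phase. For the two sides there is a 0.2 kcal/mol reaction energy in electronic energy between the separate, relaxed molecules of the two sides at B3LYP-D3(BJ)/6-31G(d)//B3LYP-D3(BJ)/def2-SVP in the gas phase. In electronic energy in the gas phase, the change from B3LYP-D3(BJ)/def2-SVP to B3LYP-D3(BJ)/6-31G(d)//B3LYP-D3(BJ)/def2-SVP moves the barrier, counted from the reactant at its lowest located minimum, by 0.6 kcal/mol, which counts as about the same.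

B: And PBE0-D3(BJ)/def2-TZVP, with another functional and another basis set?

A: On the same geometries the calculation brings a barrier of 13.3 kcal/mol in electronic energy above the reactant at its lowest located minimum at PBE0-D3(BJ)/def2-TZVP//B3LYP-D3(BJ)/def2-SVP in the gas phase. The step then carries a 0.5 kcal/mol reaction energy in electronic energy between the separate, relaxed molecules of the two sides at PBE0-D3(BJ)/def2-TZVP//B3LYP-D3(BJ)/def2-SVP in the gas phase. In electronic energy in the gas phase, the change from B3LYP-D3(BJ)/def2-SVP to PBE0-D3(BJ)/def2-TZVP//B3LYP-D3(BJ)/def2-SVP moves the barrier, counted from the reactant at its lowest located minimum, by 0.9 kcal/mol, which counts as about the same.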